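`O=[C:1]=[CH2:6].O=[C:4]=[CH2:8]`

We begin with the single change between the two structures: the tert-butyl member carries a tert-butyl group on C8, and the hydrogen member carries a hydrogen there. Nothing else differs. Let us put both reactions on the board, `O=[C:1]=[CH2:6].CC(C)(C)[CH:8]=[C:4]=O>>CC(C)(C)[C@H:8]1[C:1](=O)[CH2:6][C:4]1=O` and `O=[C:1]=[CH2:6].O=[C:4]=[CH2:8]>>O=[C:1]1[CH2:6][C:4](=O)[CH2:8]1`. The product in each case is a four-membered ring bearing two carbonyl groups. Two bonds form, C6-C4 and C1-C8, while C6-C1 and C8-C4 each drop to a single bond. The group therefore stands directly on a reacting atom: C8 is one end of a new bond and also one end of a bond that drops to a single bond.

That leaves us with several open questions. What does a group at this position do to the barrier? Which of the two new bonds has come further at the transition state, and does the answer depend on the group? What charge sits on C8 there? Where does each reaction end?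

A word on our energies before we start: unless something else is named, an energy here is an electronic energy at ωB97M-V/def2-TZVP on geometries from B3LYP-D3(BJ)/def2-SVP in the gas phase, and a barrier is counted from the separated molecules. Now to the barrier itself: from the hydrogen member to the tert-butyl member the barrier in electronic energy above the separated molecules at ωB97M-V/def2-TZVP//B3LYP-D3(BJ)/def2-SVP in the gas phase goes down by 2.4 kcal/mol, from 22.9 kcal/mol to 20.5 kcal/mol.

Let us look at the transition state of each member, and for this we need bond orders and charges: by bond order is meant the Wiberg bond order in the IAO basis, by charge the IAO charge, at B3LYP-D3(BJ)/def2-SVP. Where do the two saddle points stand along the path? The transition state is central in both members.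

Now we take up C1-C8, the new bond at the carbon that holds the group, beside its partner C6-C4. Which of the two has come further when C8 carries only a hydrogen? At the transition state of the hydrogen member, C1-C8 is less advanced than C6-C4. And with the tert-butyl group in place? At the transition state of the tert-butyl member, C6-C4 is further along than C1-C8. Setting the members side by side, the two members are about the same in the share of its change in bond order that C6-C4 has made, the share of its change in bond order that C1-C8 has made, the charge on C6 and the charge on C1, all at the transition state.

Next we turn to the atom that bears the group: the charge on C8 at the transition state of the hydrogen member, -0.50 e, is more negative than that at the transition state of the tert-butyl member, -0.33 e. The neighbouring carbon shows 0.33 e on C4 at the transition state of the hydrogen member and 0.31 e on C4 at the transition state of the tert-butyl member.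

Where does each reaction end? The reaction energy in electronic energy between the separate, relaxed molecules of the two sides at ωB97M-V/def2-TZVP//B3LYP-D3(BJ)/def2-SVP in the gas phase for the hydrogen member, -23.2 kcal/mol, is higher than that for the tert-butyl member, -27.4 kcal/mol.

We come back to the barrier for one last line on the board: the barrier in electronic energy above the separated molecules at B3LYP-D3(BJ)/def2-SVP in the gas phase for the hydrogen member, 18.9 kcal/mol, is higher than that for the tert-butyl member, 16.1 kcal/mol.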